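Start with what you can see in the drawing: `COC(=O)[C:4]([O:2][CH2:3][C:5]#[CH:6])=[CH2:9]>>COC(=O)[C:4](=[O:2])[CH2:9][CH:6]=[C:5]=[CH2:3]`. On the left, C4 carries the ester group, the ether oxygen O2 and a double bond to the methylene end C9. O2 links C4 to the methylene carbon C3, and C3 is joined to the alkyne carbon C5, whose triple bond runs out to the terminal carbon C6. On the right, C6, C5 and C3 make up an allene, C9 has become a methylene between C6 and C4, and C4 holds a ketone oxygen next to the ester group.

The step drawn here, read from left to right, is a propargyl Claisen-type [3,3]-sigmatropic rearrangement to an allene.

Two bonds are at stake as drawn: C9-C6 forms and O2-C3 breaks. Along the way C4-O2 rises to a double bond, C9-C4 drops to a single bond, C5-C6 drops from a triple to a double bond, and C3-C5 rises to a double bond. At the transition state the reacting atoms form a ring of six atoms: C9, C4, O2, C3, C5 and C6.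

What should you expect from these structures alone? The forecaster reasoned that the ester group on C4 would pull electron density out of the enol ether. It expected this to put the barrier somewhat below that of the same ether without the ester. The forecaster expected O2-C3 to change ahead of C9-C6, since the ester should favour charge separation toward oxygen. It reasoned that a moderately exothermic shift should have its transition state about midway, and it expected a single stage with no intermediate.

Now walk the path with the calculation. For the energies that come, barriers are counted from the minimum at the reactant end of the path; unless something else is named they are given in electronic energy, in the gas phase, at B3LYP-D3(BJ)/def2-SVP. For the bonds, the charges are IAO charges and the bond orders are of Wiberg's kind, in the IAO basis.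

Keep your eye on C9-C6 and O2-C3: at 4% of the stretch of the path in which the bonds change the electronic energy at B3LYP-D3(BJ)/def2-SVP in the gas phase is 12.8 kcal/mol above the minimum at the reactant end of the path, with C9-C6 at 2.58 Å (bond order 0.06), O2-C3 at 1.47 Å (0.87).

Where does the transition state lie? The transition state lies at 41% of the stretch of the path in which the bonds change. The blind forecast that the transition state would be central does not hold: judged by how far the bond changes have come at the transition state, 39% on average (under 40% early, over 60% late), the transition state is early; the per cent of the stretch says where it lies on the way, which is another measure.

In what order do C9-C6 and O2-C3 change? The blind forecast that O2-C3 would change before C9-C6 along the path does not hold: along the path C9-C6 and O2-C3 change together. Take each bond alone: C9-C6 is half changed at 47% of the stretch of the path in which the bonds change, and O2-C3 is half changed at 48% of that stretch.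

What about the shape of the whole path? The blind forecast that the path would run in one stage holds: the path runs in one stage.

How high is the climb? The calculation gives a barrier of 27.1 kcal/mol in electronic energy above the minimum at the reactant end of the path at ωB97M-V/def2-TZVP//B3LYP-D3(BJ)/def2-SVP in the gas phase. Beside it stands a barrier of 23.2 kcal/mol in electronic energy above the minimum at the reactant end of the path at B3LYP-D3(BJ)/def2-SVP in the gas phase. The blind forecast of 27.0 kcal/mol for the barrier in electronic energy above the minimum at the reactant end of the path at B3LYP-D3(BJ)/def2-SVP in the gas phase was 3.8 kcal/mol too high.

Now read C9-C6 and O2-C3 again: at 51% of the stretch of the path in which the bonds change the electronic energy at B3LYP-D3(BJ)/def2-SVP in the gas phase is 21.2 kcal/mol above the minimum at the reactant end of the path, with C9-C6 at 1.97 Å (bond order 0.56), O2-C3 at 1.83 Å (0.43).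

At 51% of that stretch the path is not yet at its end: the energy there lies 44.9 kcal/mol above the minimum at the product end of the path. For the whole step, the calculation finds a -23.7 kcal/mol reaction energy in electronic energy between the minima at the two ends of the path at B3LYP-D3(BJ)/def2-SVP in the gas phase.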